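Step for the notebook: `C1C(C(OCC)=O)=NO[C@@H]2[C@@]1(O)C=C[C:4](=[CH:6]2)[O:3][CH2:5][CH:1]=[CH2:8]>>[CH:1]([CH2:8][C@H:6]1[C@@H]2ON=C(C(=O)OCC)C[C@]2(O)C=C[C:4]1=[O:3])=[CH2:5]`.

On seeing these structures the forecaster pictured C8, C1, C5, O3, C4 and C6 as one cyclic array. As drawn, the step is a Claisen shift of an allyl enol ether. Reading the drawing: in the reactant O3 sits between C4 and C5, C4 is double-bonded to C6, and C1 is single-bonded to C5 and double-bonded to C8. In the product C8-C6 is the new bond and C5-O3 is lost, O3 is the carbonyl oxygen on C4, C1 is double-bonded to C5, and C4-C6 and C8-C1 have dropped to single bonds.

The forecaster reasoned that C5 would leave O3 while C8 attacked C6. The forecaster expected a strongly downhill step because a carbonyl would be gained. It also reasoned that a weak allylic carbon-oxygen bond would be traded for a carbon-carbon sigma bond, and that the new conjugation would add to this. The forecaster inferred an early transition state with the carbon-oxygen bond stretched ahead of the forming bond. It expected the forming bond to be the longer of the two. The forecaster assumed that the donor at C4 would make the transition state slightly more dissociative than in the parent ether.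

For the barrier the forecaster reasoned from that parent ether. It argued that the extra alkene at C4 would stabilise the transition state and lower the barrier slightly. It expected some cost from attack at a substituted ring carbon, and it thought the oxygen on the neighbouring carbon would make C6 a little less nucleophilic. Loss of the ground-state conjugation should cost a little too. The rigid frame should add some cost as C6 pyramidalises. The forecaster judged that these effects would roughly cancel, and that a small net lowering would remain.

Now the calculation. Both geometries and energies stem from OrbMol v2, a neural network potential. For everything below, counting starts at the path's first minimum, with gas-phase electronic energy. Energetically, this step has a reaction energy that comes to -18.9 kcal/mol from one end of the path to the other. The climb comes out as a barrier of 30.4 kcal/mol, and the blind guess of 28.0 kcal/mol for the barrier lay 2.4 kcal/mol too low. The path started from one initial conformer.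

Next, the saddle point itself. Note on terms: bond orders are of Wiberg's kind, from GFN2-xTB. The saddle point has a C8-C6 bond order of 0.35 at the saddle point and a C5-O3 bond order of 0.49. On the enol side it has a C4-C6 bond order of 1.41 and an O3-C4 bond order of 1.34. On the allyl side it has a C1-C5 bond order of 1.35 and a C8-C1 bond order of 1.54.

Now the lengths. The breaking bond appears as C5-O3 at 1.43 Å at the reactant end of the path and as C5-O3 at 1.85 Å at the saddle point. The guess of 2.02 Å for C5-O3 came out 0.17 Å too long. For the forming bond the computation yields a C8-C6 separation of 1.54 Å at the path's end and C8-C6 at 2.18 Å in the transition structure. The forecast of 2.33 Å for C8-C6 lay 0.15 Å too long. The potential approximates ωB97M-V/def2-TZVPD. To agree with DFT on like steps, the energy of the saddle point was lowered by three tenths of a kcal/mol.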